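The dimethoxymethyl member: `[N-:9]=[N+:8]=[O:1].COC(OC)[CH:3]=[CH2:2]>>COC(OC)[C@@H:3]1[N:9]=[N:8][O:1][CH2:2]1`. The tert-butyl member: `[N-:9]=[N+:8]=[O:1].CC(C)(C)[CH:3]=[CH2:2]>>CC(C)(C)[C@H:3]1[N:9]=[N:8][O:1][CH2:2]1`.

Each of the two reactions drawn here, read from left to right, is a 1,3-dipolar cycloaddition of nitrous oxide to an alkene.

What stays the same in both reactions is the working part. Nitrous oxide is a chain of three atoms, with N8 in the middle, N9 at one end and O1 at the other; it is drawn with a negative charge on N9 and a positive charge on N8. The alkene partner has a terminal methylene carbon, C2, double-bonded to C3, which carries one hydrogen and the group. Two bonds form: O1-C2 and N9-C3. No bond breaks in the drawing. C2-C3 drops to a single bond, and O1-N8 drops to a single bond. Each product is a ring of five atoms, running O1, C2, C3, N9, N8 and back to O1, with a double bond between the two nitrogens and no formal charges. The one change is the group on C3. In the dimethoxymethyl member it is a carbon carrying one hydrogen and two methoxy groups; in the tert-butyl member it is a carbon carrying three methyl groups. In both members the group sits directly on C3, an atom that gains a bond, and none of the group's own bonds changes in the drawing. In each product it hangs on the ring carbon between C2 and N9.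

A gap is called only where it is larger than 1.0 kcal/mol; both members' barriers are counted from the separated molecules; the level B3LYP-D3(BJ)/def2-SVP and the gas phase apply to every barrier here; each structure is optimised at B3LYP-D3(BJ)/def2-SVP, and the harmonic frequencies are computed on it at the same level; the free energies are for 298.15 K, each molecule taken as an ideal gas at 1 atm; the free energy, unlike the electronic energy, counts that two separate molecules give up free motion to reach one saddle point. In electronic energy one finds a barrier of 22.4 kcal/mol for the dimethoxymethyl member and of 23.6 kcal/mol for the tert-butyl member: the dimethoxymethyl member has the lower barrier, by 1.2 kcal/mol. For the dimethoxymethyl member the barrier in free energy is 34.5 kcal/mol, for the tert-butyl member it is 35.7 kcal/mol, a gap of 1.2 kcal/mol with the dimethoxymethyl member as the lower. The barriers move by +12.1 kcal/mol for the dimethoxymethyl member and by +12.1 kcal/mol for the tert-butyl member between electronic energy and free energy: taken as the tert-butyl member's barrier less the dimethoxymethyl member's, the gap is +1.2 kcal/mol before the change and after, the same to the tenth. Among 214 counted pairs that 201 reactions of the class form, barriers move by 12.1 kcal/mol in the median, gaps by 0.3 kcal/mol, each taken without its sign; in eight of ten pairs the gap moves by 0.7 kcal/mol at most; 120 of the pairs have a gap that is called in electronic energy: in free energy the order is kept in 103 of these, turned round in none and too close to call in 17; this pair is among those counted. Turning to a further pair of the class, the gap in electronic energy carries over to free energy as it is, within 0.7 kcal/mol in eight cases of ten; against a gap's 0.3 kcal/mol, a barrier's own median move is 12.1 kcal/mol: twice as much or more; how true the harmonic treatment is lies outside these numbers. This pair's own move of the gap, 0.0 kcal/mol, lies within the 0.7 kcal/mol that covers eight cases of ten; the order of the two holds, with the dimethoxymethyl member the lower in electronic energy as in free energy.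

How often such an estimate holds was counted on some computed cases of the class; for further cases it may hold less often.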